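Which bonds change in the step `CC(C)(C)c1cccc([CH:6]=[O+:5][BH3-:9])c1>>CC(C)(C)c1cccc([CH2:6][O:5][BH2:9])c1`, and what can be said of its barrier? The step drawn here, read from left to right, is a hydride shift from boron to carbon in the Lewis adduct of a borane and a carbonyl compound. H9-C6 has to be made and B9-H9 has to be broken. H9 passes from B9 to C6, and both of these atoms are bonded to O5 in the drawing. In the reactant, O5 carries a formal positive charge and B9 a formal negative one. B9 holds three hydrogens, H9 among them, and O5 is its fourth partner. C6 is double-bonded to O5 and carries one hydrogen and a benzene ring; that ring has a tert-butyl group in the meta position to C6. In the product, both formal charges are gone. B9 holds two hydrogens and O5. C6-O5 drops to a single bond. C6 now carries two hydrogens, the former H9 and the one it had from the start, and is a methylene carbon between O5 and the ring. All barriers rest on electronic energies from B3LYP-D3(BJ)/def2-SVP; a solvent model enters by single points alone, on the geometries optimised in the gas phase; each barrier stands above the reactant at its lowest located minimum. This step's barrier is 19.1 kcal/mol in a conductor-like polarizable continuum model of acetonitrile and 19.6 kcal/mol in the SMD (solvation model based on density) continuum model of acetonitrile: the change of model shifts the barrier by +0.5 kcal/mol. In the class as counted, 257 steps, this change of model moves the barrier by +0.6 kcal/mol in the median; +0.3 kcal/mol to +0.8 kcal/mol covers eight of ten steps; this step, itself counted, lies within that span. If a further step of this class is in question, add 0.6 kcal/mol to its barrier in the conductor-like model of acetonitrile to estimate the one in the SMD model of acetonitrile, the margin being 0.3 kcal/mol, the farthest that the span runs from its median; the margin takes up the spread of the shift: how near a continuum model comes to a real solvent is another matter. For the step at hand, 19.1 kcal/mol plus 0.6 kcal/mol gives 19.7 kcal/mol, and the calculation in the SMD model of acetonitrile has 19.6 kcal/mol; the gap, 0.1 kcal/mol, lies inside the margin; with nothing added the gap would be 0.5 kcal/mol.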